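`CC(=O)/[CH:1]=[N+:5](/C)[O-:8].c1coc([C:9]#[CH:7])c1`

How high is the barrier of this step, and how far does that number differ from one level of theory to the next?

Let us begin with the ring of atoms in which the bonds change, C1, N5, O8, C9 and C7, and with the reaction as drawn: `CC(=O)/[CH:1]=[N+:5](/C)[O-:8].c1coc([C:9]#[CH:7])c1>>CC(=O)[C@H:1]1[N:5](C)[O:8][C:9](c2ccco2)=[CH:7]1`. At the saddle point these reacting atoms form a ring of five atoms. Now read the left side slowly. C1 carries the carbonyl group and a hydrogen, and its double bond runs to N5. N5 bears a methyl group and O8, and the drawing gives N5 a positive and O8 a negative formal charge. In the other molecule C9 and C7 are joined by a triple bond, C9 carries the furan ring and C7 a hydrogen. Two bonds form, C1-C7 and O8-C9, and C1-N5 drops to a single bond. C7-C9 is drawn triple on the left and double on the right. The step drawn here, read from left to right, is a 1,3-dipolar cycloaddition of a nitrone to an alkyne.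

The saddle point and the minima on both sides were optimised at B3LYP-D3(BJ)/def2-SVP, and every other level here is a single point on those structures. So two questions are open. How high does the saddle point stand at the level of the optimisation? And what do the other levels give for it?

Here the level is B3LYP-D3(BJ)/def2-SVP in the gas phase, energies are told in electronic energy and a barrier is measured from the separated molecules, save where something else is named. For the level of the optimisation, the calculation gives an 8.1 kcal/mol barrier at B3LYP-D3(BJ)/def2-SVP in the gas phase, in electronic energy, above the separated molecules. The step as a whole comes with a reaction energy of -48.7 kcal/mol at B3LYP-D3(BJ)/def2-SVP in the gas phase, in electronic energy, between the separate, relaxed molecules of the two sides.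

The next level leaves out the dispersion term. Here the computed climb is a 15.6 kcal/mol barrier at B3LYP/def2-SVP//B3LYP-D3(BJ)/def2-SVP in the gas phase, in electronic energy, above the separated molecules. Beside it stands a reaction energy of -41.9 kcal/mol at B3LYP/def2-SVP//B3LYP-D3(BJ)/def2-SVP in the gas phase, in electronic energy, between the separate, relaxed molecules of the two sides. What does the dispersion term itself do to the barrier? At B3LYP-D3(BJ)/def2-SVP, in electronic energy, the D3(BJ) dispersion term lowers the barrier, counted from the separated molecules, by 7.5 kcal/mol.

The last level changes both the functional and the basis set. On the structures of the optimisation, M06-2X/def2-TZVP yields a 13.5 kcal/mol barrier at M06-2X/def2-TZVP//B3LYP-D3(BJ)/def2-SVP in the gas phase, in electronic energy, above the separated molecules. For the whole step it yields a reaction energy of -49.4 kcal/mol at M06-2X/def2-TZVP//B3LYP-D3(BJ)/def2-SVP in the gas phase, in electronic energy, between the separate, relaxed molecules of the two sides. How large is the shift against the level of the optimisation? With B3LYP-D3(BJ)/def2-SVP as the reference, M06-2X/def2-TZVP//B3LYP-D3(BJ)/def2-SVP gives a barrier, counted from the separated molecules, that is 5.4 kcal/mol higher, in electronic energy in the gas phase.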